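The forecaster thought of the five-membered ring before anything else. What exactly is drawn? The step is `CCC(=O)c1ccccc1-[c:3]1[n:9][n:1][n:4](C)[n:2]1>>CCC(=O)c1ccccc1[C:3]#[N+:2][N-:4]C.[N:9]#[N:1]`. The step drawn here, read from left to right, is a loss of dinitrogen from a 2,5-disubstituted tetrazole to a nitrile imine. The ring is made of C3, N9, N1, N4 and N2. C3 bears the aryl group with its ortho propanoyl group, and N4 bears a methyl group. The drawing has C3-N9 and N4-N1 break, N9 and N1 leave as dinitrogen, and C3, N2 and N4 stay joined in a chain.

What would have to be known before any figure could be trusted? The forecaster reasoned that nothing new would form between the fragments. It expected the barrier to be paid for by bond rupture in the ring and partly repaid by the stability of the departing dinitrogen. It judged that carbonyl conjugation would limit how much the arene could help the developing nitrile imine. It thought the methyl group on N4 would help only slightly. The forecaster inferred its figure for the barrier from these considerations. It expected the reaction to be endothermic on the electronic surface, and it concluded that the transition state should sit late along the path. The forecaster pictured both bonds well extended at that point. It reasoned that the carbon-nitrogen bond would stretch further because carbon would have to build its triple bond to N2. It expected the nitrogen-nitrogen bond to stretch less because the order of N1-N9 would already be rising.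

Is there a single event to examine at all? The path has a single stage, and its saddle point has a single imaginary frequency of 428i cm-1.

How far do the two bonds stretch? Take the carbon-nitrogen bond: the optimised structure has C3-N9 measuring 1.36 Å at the reactant end of the path and C3-N9 measuring 1.81 Å at the transition state. The forecast of 2.05 Å for C3-N9 was 0.24 Å too long. The nitrogen-nitrogen bond has N4-N1 measuring 1.33 Å at the reactant end of the path and N4-N1 measuring 2.13 Å at the transition state. The forecast of 1.90 Å for N4-N1 was 0.23 Å too short.

What moves along the reaction coordinate? C3-N9 makes up 80% of the stretching of the two breaking bonds in the imaginary mode, and N4-N1 makes up 20% of the stretching of the two breaking bonds in the imaginary mode.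

Distances alone leave open how much bonding remains, and a definition is needed for that: by bond order is meant the Wiberg bond order in the IAO basis, by charge the IAO charge, at B3LYP-D3(BJ)/def2-SVP. The saddle point carries C3-N9 with a bond order of 0.53 at the transition state and N4-N1 with a bond order of 0.34. Two further bonds belong beside them, C3-N2 with a bond order of 1.84 and N1-N9 with a bond order of 2.50. How far has the path come by this point? C3-N9 has made 61% of its change in bond order, and N4-N1 has made 74% of its change in bond order. The two breaking bonds have made 67% of their change in bond order on average, with a synchronicity of 0.90 at the transition state. The blind forecast that the transition state would be late holds: this is a late transition state.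

What happens at the nitrogen that keeps the methyl group? The calculation sets a charge of 0.15 e on N4 at the reactant end of the path beside a charge of -0.16 e on N4 at the transition state.

What remains is the cost, and the terms of the count come with it: the level is ωB97M-V/def2-TZVP//B3LYP-D3(BJ)/def2-SVP in the gas phase and the energies are given in electronic energy, unless something else is named; a barrier is counted from the minimum at the reactant end of the path. The whole step carries a 22.9 kcal/mol reaction energy in electronic energy between the minima at the two ends of the path at ωB97M-V/def2-TZVP//B3LYP-D3(BJ)/def2-SVP in the gas phase. The saddle point stands at a barrier of 51.8 kcal/mol in electronic energy above the minimum at the reactant end of the path at ωB97M-V/def2-TZVP//B3LYP-D3(BJ)/def2-SVP in the gas phase. The blind forecast of 43.0 kcal/mol for the barrier in electronic energy above the minimum at the reactant end of the path at ωB97M-V/def2-TZVP//B3LYP-D3(BJ)/def2-SVP in the gas phase was 8.8 kcal/mol too low.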